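What has to happen to the bonds of `O[C:9]1([CH2:8][C:4]#[N:2])C[CH2:5]1` for it to fall apart into `[NH:2]=[C:4]=[CH2:8]` and `O[C:9]1=[CH:5]C1`? Read from the labels: N2-H5 forms, C5-H5 breaks, and C9-C8 breaks. The hydrogen H5 leaves the ring carbon C5 and ends on the nitrogen N2 of the cyano group, while the methylene carbon C8 parts from the carbinol carbon C9. The remaining changes are then fixed by valence. C9-C5 rises to a double bond inside the three-membered ring, C8-C4 rises to a double bond, and C4-N2 drops to a double bond. Written out whole, the step is `O[C:9]1([CH2:8][C:4]#[N:2])C[CH2:5]1>>[NH:2]=[C:4]=[CH2:8].O[C:9]1=[CH:5]C1`.

Which atoms take part at the saddle point? N2, C4, C8, C9, C5 and H5, and at the saddle point these reacting atoms form a ring of six atoms. The hydroxyl group on C9 and the other ring methylene keep all their bonds.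

A sceptic now asks where the structures come from. The saddle point and the minima on both sides of it were optimised at B3LYP-D3(BJ)/def2-SVP in the gas phase; each other level is a single point on those geometries. A convention has to be fixed ahead of any energy: unless something else is named, an energy here is an electronic energy at B3LYP-D3(BJ)/def2-SVP in the gas phase, and a barrier is counted from the minimum at the reactant end of the path.

How high is the barrier at the geometry's own level? The calculation gives a 78.8 kcal/mol barrier in electronic energy above the minimum at the reactant end of the path at B3LYP-D3(BJ)/def2-SVP in the gas phase. What does the same functional give once the dispersion term is taken away? It gives a 79.7 kcal/mol barrier in electronic energy above the minimum at the reactant end of the path at B3LYP/def2-SVP//B3LYP-D3(BJ)/def2-SVP in the gas phase. What does the next functional, with its triple-zeta basis set, make of the climb? The answer of the calculation is an 86.5 kcal/mol barrier in electronic energy above the minimum at the reactant end of the path at M06-2X/def2-TZVP//B3LYP-D3(BJ)/def2-SVP in the gas phase. And the third functional? There the calculation gives an 87.8 kcal/mol barrier in electronic energy above the minimum at the reactant end of the path at ωB97M-V/def2-TZVP//B3LYP-D3(BJ)/def2-SVP in the gas phase.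

Where does the path end, measured between its two minima? For the geometry's own level the calculation gives a reaction energy of 63.6 kcal/mol in electronic energy between the minima at the two ends of the path at B3LYP-D3(BJ)/def2-SVP in the gas phase. With the dispersion term removed it gives a reaction energy of 62.6 kcal/mol in electronic energy between the minima at the two ends of the path at B3LYP/def2-SVP//B3LYP-D3(BJ)/def2-SVP in the gas phase. The two remaining levels yield a reaction energy of 66.7 kcal/mol in electronic energy between the minima at the two ends of the path at M06-2X/def2-TZVP//B3LYP-D3(BJ)/def2-SVP in the gas phase and a reaction energy of 68.5 kcal/mol in electronic energy between the minima at the two ends of the path at ωB97M-V/def2-TZVP//B3LYP-D3(BJ)/def2-SVP in the gas phase.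

How much, then, does the barrier move against the geometry's own level? As for the dispersion term, the calculation finds that at B3LYP-D3(BJ)/def2-SVP, in electronic energy, the D3(BJ) dispersion term moves the barrier, counted from the minimum at the reactant end of the path, by 0.8 kcal/mol, which counts as about the same. For the second functional it finds that going from B3LYP-D3(BJ)/def2-SVP to M06-2X/def2-TZVP//B3LYP-D3(BJ)/def2-SVP, in electronic energy in the gas phase, raises the barrier, counted from the minimum at the reactant end of the path, by 7.6 kcal/mol. For the third it finds that going from B3LYP-D3(BJ)/def2-SVP to ωB97M-V/def2-TZVP//B3LYP-D3(BJ)/def2-SVP, in electronic energy in the gas phase, raises the barrier, counted from the minimum at the reactant end of the path, by 9.0 kcal/mol.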